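`C[C:8]#[N+:7][O-:6].O=C1C=C(Br)C(=O)[CH:1]=[CH:5]1`

The bonds to be made are C8-C5 and O6-C1, in `C[C:8]#[N+:7][O-:6].O=C1C=C(Br)C(=O)[CH:1]=[CH:5]1>>C[C:8]1=[N:7][O:6][C@@H:1]2C(=O)C(Br)=CC(=O)[C@H:5]12`. The step drawn here, read from left to right, is a 1,3-dipolar cycloaddition of a nitrile oxide to an alkene. The bonds that give way are multiple bonds, and neither pair of atoms comes apart: C8-N7 drops to a double bond and C1-C5 drops to a single bond.

Two molecules stand on the left. One is acetonitrile oxide: a methyl group on C8, a triple bond from C8 to N7, a formal plus charge on N7 and a formal minus charge on O6. The other is a bromobenzoquinone, a six-membered ring with two ketone groups at opposite ring positions and a bromine on one of its two alkene units. C1 and C5 are the carbons of the alkene unit without bromine, and each bears one hydrogen and a carbonyl carbon. The carbonyl carbon on C1 is bonded directly to the bromine-bearing carbon.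

One molecule stands on the right: a five-membered ring of C8, N7, O6, C1 and C5, fused to the six-membered ring along C1-C5. In it, N7 and O6 carry no formal charge, and O6 stands singly bonded between N7 and C1. C1 and C5 are drawn as stereocentres.

The energies are electronic, in the gas phase; both levels are run on one set of geometries, from B3LYP-D3(BJ)/def2-SVP; a reaction energy is the difference between the separate, relaxed molecules of the two sides. From B3LYP/def2-SVP to B3LYP-D3(BJ)/def2-SVP this step's reaction energy goes from -27.6 kcal/mol to -34.5 kcal/mol: a shift of -6.9 kcal/mol. For this class (1,539 counted steps), shifts run from -8.8 kcal/mol to -5.9 kcal/mol in eight cases of ten, with a median of -7.3 kcal/mol; this step is among those counted and lies inside that span. On a further step of the class, take 7.3 kcal/mol off the value at B3LYP/def2-SVP, and the result estimates its reaction energy at B3LYP-D3(BJ)/def2-SVP, usually to within 1.5 kcal/mol, as far as that span reaches from the median; such a margin covers the move from one level to the other and says nothing of the error left at the second. Applied to this step, the rule turns -27.6 kcal/mol into -34.9 kcal/mol (less 7.3 kcal/mol); at B3LYP-D3(BJ)/def2-SVP the calculation gives -34.5 kcal/mol; 0.4 kcal/mol apart, inside the margin.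

How often such an estimate holds was counted on some computed cases of the class; for further cases it may hold less often.

B3LYP-D3(BJ)/def2-SVP puts this step's reaction energy too high: on the same geometries ωB97M-V/def2-TZVP gives -41.7 kcal/mol.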